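The bonds to be made and changed stand in this step: `N[C:2]1=[CH:8]CN(O)[CH:3]=[CH:4]1>>N[C:2]1=[CH:4][CH:3]2N(O)C[CH:8]12`. C3-C8 forms, C2-C8 drops to a single bond, C3-C4 drops to a single bond and C2-C4 rises to a double bond. In this step, as in every member of its class, a carbon-carbon bond forms, a carbon-carbon single bond becomes a double bond and two carbon-carbon double bonds become single bonds; the members are steps that start from one molecule, all from a public data set and recomputed here. In the steps of one class the same bonds change and the same ones share an atom; the members have at most 10 non-hydrogen atoms.

What is the starting molecule? It is a six-membered ring of five carbons and one nitrogen, running from C2 to C8, on to a methylene carbon, the nitrogen, C3 and C4, and back to C2. Double bonds stand at C2-C8 and C3-C4, joined through the single bond C2-C4, which makes a diene inside the ring. The nitrogen carries a hydroxyl group, C2 carries the amino group, and C3, C4 and C8 carry one hydrogen each.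

Which atoms meet? C3 and C8 are the two ends of the diene, linked in the reactant only through C4 and C2 on one path and through the nitrogen and the methylene carbon on the other.

What is new in the product? Two four-membered rings share the new bond C3-C8: a carbocycle of C2, C4, C3 and C8, and a ring of C3, the nitrogen, the methylene carbon and C8. C3 and C8 are the fusion carbons, each bearing one hydrogen, while C2 bears the amino group on the new double bond and C4 bears one hydrogen.

Both barriers are electronic energies in the gas phase, counted from the minimum at the reactant end of the path, on geometries from B3LYP-D3(BJ)/def2-SVP. +0.1 kcal/mol: by so much this step's barrier moves from B3LYP/def2-SVP, 67.0 kcal/mol, to B3LYP-D3(BJ)/def2-SVP, 67.1 kcal/mol. For that change the class's median is -0.5 kcal/mol over 388 steps computed alike; eight of ten lie between -1.2 kcal/mol and +0.1 kcal/mol; this step lies at the upper edge of that span. The class's median move is small, -0.5 kcal/mol, so it is the allowance that counts; the barrier at B3LYP-D3(BJ)/def2-SVP of a next step computed alike is estimated by its barrier at B3LYP/def2-SVP with the class's median added, give or take 0.7 kcal/mol: in the class itself that held for eight of ten or more of the steps. If nothing is added, this step's barrier at B3LYP/def2-SVP is 0.1 kcal/mol off the one at B3LYP-D3(BJ)/def2-SVP; the sum with the median, 66.5 kcal/mol, is 0.6 kcal/mol off, within the allowance; on this step the median added makes the miss larger, not smaller. This step is one of the 388 steps counted.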